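Begin with what sits on the reacting atoms, and read it straight from the drawing: `[CH:7]#[N+:9][CH2-:6].C/[CH:4]=[CH:8]/Sc1ccccc1>>C[C@@H:4]1[CH:7]=[N:9][CH2:6][C@H:8]1Sc1ccccc1`. The step drawn here, read from left to right, is a 1,3-dipolar cycloaddition of a nitrile ylide to an alkene. What do you see in the molecule on the left? It is a chain of three atoms, C7, N9 and C6, and its two carbons carry nothing but hydrogen: C7 has one hydrogen, and C6 has two. A triple bond links C7 to N9. N9 bears the formal positive charge, and the methylene end, C6, bears the formal negative charge. And the other molecule? It is an alkene with one double bond, C4-C8, and each of those two carbons carries one hydrogen and one further group. C4 bears a methyl group. C8 bears a sulfur atom, and that sulfur carries a phenyl ring. As drawn, the methyl group and the sulfur stand trans across the double bond.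

Which bonds change, then? Two bonds form, both between carbons, one at each end of the three-atom chain. C7-C4 forms, joining the carbon with one hydrogen to the alkene carbon with the methyl group. C6-C8 forms, joining the methylene end to the alkene carbon with the sulfur. C4-C8 drops to a single bond. What do you find on the right of the arrow? The product has a new five-membered ring of four carbons and one nitrogen, and it shows no formal charges. C7 now bears its hydrogen and a double bond to N9. C6 is a ring methylene group. C4 still bears its methyl group, C8 still bears its sulfur, and both are drawn as stereocentres.

In this class two molecules meet at the saddle point; level, geometries and harmonic frequencies: B3LYP-D3(BJ)/def2-SVP, gas phase; both barriers count from the separated molecules. Zero-point energy is what a molecule's vibrations keep at absolute zero; a barrier takes in its change from starting point to saddle point. The barrier goes from 4.0 kcal/mol in electronic energy to 5.4 kcal/mol with zero-point energy: by +1.4 kcal/mol. In the 104 reactions counted for this class the median correction is +1.4 kcal/mol, four in five from +1.0 kcal/mol to +1.6 kcal/mol. What to try on a further reaction of the class: add 1.4 kcal/mol, allow a margin of 0.4 kcal/mol; at least four cases in five stayed inside that. Here: 4.0 kcal/mol plus 1.4 kcal/mol makes 5.4 kcal/mol, against 5.4 kcal/mol computed: 0.0 kcal/mol apart, inside the margin.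

How often such an estimate holds was counted on some computed cases of the class; for further cases it may hold less often.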